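Before any number, what do the drawings alone settle? The molecule `[CH2:3]=[C:8](Cl)C=O` is common to both reactions, and its C8 carries a chlorine and a formyl group. It meets `[CH2:9]=[CH:4][C:2](=[CH2:5])C` in the methyl member and `[CH2:9]=[CH:4][C:2](=[CH2:5])S(C)(=O)=O` in the methylsulfonyl member. The one change sits on C2. That carbon takes no new bond, but it is bonded to C5 and to C4. C5-C8 forms and C9-C3 forms, C4-C2 rises to a double bond while C9-C4, C2-C5 and C3-C8 drop to single bonds, and a six-membered ring closes. The varied group therefore stands next to an atom that gains a bond.

What should this change do to the barrier? The forecaster reasoned that a methyl group at C2 would act as a mild donor. One would expect it to strengthen the interaction with the electron-poor dienophile and to make C5 the more nucleophilic end. The forecaster expected the methylsulfonyl group to act as a strong acceptor and to pull density away from C5 and C4. It reasoned that two electron-poor molecules would interact less strongly, and, mistakenly, that the diene's polarization would work against bonding C5 to C8; in fact the dienophile's electrophilic end is C3, so pairing an electron-poor C5 with C8 is no polarity mismatch. The forecaster expected the methyl member to have the lower barrier, and it committed to a definite gap.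

The level is ωB97M-V/def2-TZVP//B3LYP-D3(BJ)/def2-SVP in the gas phase and the energies are given in electronic energy, unless something else is named; a barrier is counted from the separated molecules. Each member's transition state is the exo one; the endo paths are not compared here. On the direction of the effect, the blind forecast that the methyl member would have the lower barrier does not hold: the barrier in electronic energy above the separated molecules at ωB97M-V/def2-TZVP//B3LYP-D3(BJ)/def2-SVP in the gas phase for the methylsulfonyl member, 14.5 kcal/mol, is lower than that for the methyl member, 16.8 kcal/mol. The blind forecast of 4.0 kcal/mol for the gap by which the methyl member would lie below the other, both barriers taken in electronic energy above the separated molecules at ωB97M-V/def2-TZVP//B3LYP-D3(BJ)/def2-SVP in the gas phase, came out 6.3 kcal/mol too large. What is the step from one member to the other? The barrier in electronic energy above the separated molecules at ωB97M-V/def2-TZVP//B3LYP-D3(BJ)/def2-SVP in the gas phase of the methylsulfonyl member lies 2.3 kcal/mol below that of the methyl member.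

What has to be known about the transition states? The varied group stands next to C5. The bond to ask about next is C5-C8. Charges are IAO charges and bond orders are Wiberg bond orders in the IAO basis, at B3LYP-D3(BJ)/def2-SVP. At the transition state of the methyl member, C5-C8 is less advanced than C9-C3, and at the transition state of the methylsulfonyl member, C5-C8 is less advanced than C9-C3.

How evenly do the two forming bonds change? The synchronicity at the transition state of the methylsulfonyl member, 0.64, is larger than that at the transition state of the methyl member, 0.57. And the overall progress, with the charges on the four carbons that take new bonds? The two members are about the same in the mean share of their change in bond order that the two forming bonds have made, the charge on C9, the charge on C5, the charge on C3 and the charge on C8, all at the transition state. Where on the path do these saddle points stand? The transition state is early in both members.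

Where does the step end? The reaction energy in electronic energy between the separate, relaxed molecules of the two sides at ωB97M-V/def2-TZVP//B3LYP-D3(BJ)/def2-SVP in the gas phase for the methylsulfonyl member, -52.9 kcal/mol, is lower than that for the methyl member, -49.3 kcal/mol.

One check remains, on the level of the geometries. The barrier in electronic energy above the separated molecules at B3LYP-D3(BJ)/def2-SVP in the gas phase for the methyl member, 8.9 kcal/mol, is higher than that for the methylsulfonyl member, 7.0 kcal/mol.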